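Which bonds have to be made and broken in `[CH:4]#[N+:8][S-:1].CC(=O)c1ccc([C:5]#[CH:2])cc1>>CC(=O)c1ccc(-[c:5]2[s:1][n:8][cH:4][cH:2]2)cc1`?

Two bonds have to be made, C4-C2 and S1-C5, and no bond breaks outright. As drawn, from left to right, this step is a 1,3-dipolar cycloaddition of a nitrile sulfide to an alkyne.

On the left stands `[CH:4]#[N+:8][S-:1]`, a chain of three heavy atoms: C4 bears one hydrogen and is joined by a triple bond to N8, and N8 is joined to S1. N8 carries a formal positive charge and S1 a formal negative one, and the molecule has no net charge. Its partner, `CC(=O)c1ccc([C:5]#[CH:2])cc1`, is a terminal alkyne: C2 bears one hydrogen, and C5, at the other end of the triple bond, bears a benzene ring, which carries an acetyl group para to C5. On the right stands `CC(=O)c1ccc(-[c:5]2[s:1][n:8][cH:4][cH:2]2)cc1`, a molecule without formal charges, in which S1, N8, C4, C2 and C5 make up a five-membered ring, an isothiazole. C4-C2 joins the carbon end of the dipole to the hydrogen-bearing alkyne carbon, and S1-C5 joins the sulfur to the aryl-bearing alkyne carbon. The triple bond C4-N8 is drawn as a double bond in the ring, and so is the triple bond C2-C5.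

One set of geometries, optimised at B3LYP-D3(BJ)/def2-SVP, serves both levels; the energies are electronic, in the gas phase; reaction energies are differences between the separate, relaxed molecules of the two sides. From M06-2X/def2-TZVP to ωB97M-V/def2-TZVP this step's reaction energy goes from -84.0 kcal/mol to -89.4 kcal/mol; that is a shift of -5.4 kcal/mol. In this class, with 396 steps counted, shifts run from -7.8 kcal/mol to -5.9 kcal/mol in eight cases of ten, with a median of -6.8 kcal/mol; this step, one of those counted, lies over that span. For a further step of this class, take 6.8 kcal/mol off its reaction energy at M06-2X/def2-TZVP to estimate the one at ωB97M-V/def2-TZVP, allowing 1.0 kcal/mol, as far as that span reaches from the median; it is the shift's spread that the margin measures: how near either level comes to the true value is another matter. For this step the rule yields -84.0 kcal/mol less 6.8 kcal/mol, that is -90.8 kcal/mol; at ωB97M-V/def2-TZVP the calculation gives -89.4 kcal/mol, a gap of 1.4 kcal/mol, outside the margin.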